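`C[C@H:7]1[CH2:5][C:4](C2CC2)=[N:8]1`

C5-C7 has to break in `C[C@H:7]1[CH2:5][C:4](C2CC2)=[N:8]1>>C/[CH:7]=[N:8]\[C:4](C1CC1)=[CH2:5]`. That is the one bond lost outright, and no new connection appears between atoms that were apart. The rest is a reshuffling of bond order: C5-C4 rises to a double bond, N8-C7 rises to a double bond, and C4-N8 drops to a single bond. As drawn, from left to right, this step is a four-electron ring opening of a 1-azetine.

Now the neighbours, as drawn. The reactant has a ring of four atoms, one of them nitrogen. C7 carries the methyl group and one hydrogen, C5 is a methylene, and C4 carries the cyclopropyl group. The cyclopropyl ring stays intact on both sides of the arrow. In the product the four-membered ring is gone, and the C4-N8 single bond sits between two double bonds.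

What I want to pin down: how far does C5-C7 stretch by the transition state? Do the three changes of order keep pace with the breaking bond, or does one of them hang back? Which end of the breaking bond takes up electrons on the way? Where between reactant and product does the saddle lie? And how high is it, and where does the step end?

Geometry comes down to the breaking bond. The optimised structures have C5-C7 measuring 1.56 Å at the reactant end of the path and C5-C7 measuring 2.16 Å at the transition state.

By bond order is meant the Wiberg bond order in the IAO basis, by charge the IAO charge, at B3LYP-D3(BJ)/def2-SVP. In these terms the breaking bond shows a C5-C7 bond order of 0.55 at the transition state, and C5-C7 has covered 47% of the way to its product bond order. The other three bonds carry a C5-C4 bond order of 1.32, an N8-C7 bond order of 1.35 and a C4-N8 bond order of 1.50.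

Next, the two ends of the breaking bond. On the methylene side the calculation has a charge of -0.29 e on C5 at the reactant end of the path, then a charge of -0.38 e on C5 at the transition state. On the other side, where the methyl group sits, it has a charge of 0.03 e on C7 at the reactant end of the path, then a charge of 0.08 e on C7 at the transition state.

As for the place of the saddle between reactant and product, the transition state is central. The path has a single stage.

That leaves the energies. What follows is electronic energy at ωB97M-V/def2-TZVP on geometries from B3LYP-D3(BJ)/def2-SVP in the gas phase wherever nothing else is named, with each barrier counted from the reactant at its lowest located minimum. The step has a barrier of 41.2 kcal/mol in electronic energy above the reactant at its lowest located minimum at ωB97M-V/def2-TZVP//B3LYP-D3(BJ)/def2-SVP in the gas phase. It closes with a reaction energy in electronic energy between the separate, relaxed molecules of the two sides at ωB97M-V/def2-TZVP//B3LYP-D3(BJ)/def2-SVP in the gas phase that comes to 0.5 kcal/mol.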